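What does the barrier of this step between a sulfoxide and a peracid look like, and what margin do I keep on a further step of the same class?

Let us begin with the groups on the reacting atoms. In `C[S:8](C)=O` the sulfur S8 bears two methyl groups and one oxygen. In `Fc1ccc([C:5](=[O:1])[O:6][OH:4])cc1` the carbon C5 stands on a benzene ring with a fluorine para to it, and it bears a double bond to O1 and a single bond to O6. O6 is joined by a single bond to O4, and O4 bears the hydrogen H4. Of the reacting atoms, S8 comes from the sulfoxide; C5, O1, O6, O4 and H4 all belong to the peracid. As drawn, the whole reaction is `C[S:8](C)=O.Fc1ccc([C:5](=[O:1])[O:6][OH:4])cc1>>C[S:8](C)(=O)=[O:4].Fc1ccc([C:5]([OH:1])=[O:6])cc1`.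

As drawn, from left to right, this step is an oxidation of a sulfoxide to a sulfone by a peracid. The barrier is computed for the neutral sulfoxide and the neutral peracid in the gas phase, so it gives no rate, and this step alone does not show how a sulfoxide compares with its sulfide.

Now the bonds. The sulfur gains O4 as a new partner: S8-O4 forms. On the peracid side, the oxygen-oxygen bond O4-O6 breaks, and O4-H4 breaks as well. The hydrogen H4 gets a new partner in the carbonyl oxygen: H4-O1 forms. At the carbon, C5-O1 drops to a single bond and O6-C5 rises to a double bond.

In the sulfone `C[S:8](C)(=O)=[O:4]`, S8 now bears two oxygens, O4 beside the one it already had. In the acid `[O:6]=[C:5]([OH:1])c1ccc(F)cc1`, C5 now has O6 as its double-bonded oxygen and O1 as a hydroxyl oxygen bearing the former H4.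

In this class two molecules meet at the saddle point; level, geometries and harmonic frequencies: B3LYP-D3(BJ)/def2-SVP; ideal gases, 298.15 K, 1 atm each; barriers count from the separated molecules. To reach a free energy of activation the electronic barrier is corrected for zero-point energy, for thermal enthalpy and, through minus the temperature times its change, for entropy. This step has an electronic barrier of 5.2 kcal/mol; in free energy it stands at 16.0 kcal/mol: a correction of +10.8 kcal/mol. The entropy term alone comes to +10.8 kcal/mol: at the saddle point two molecules move as one unit, and free motion has turned into vibration. Counted over 53 of the class's steps, the correction has a median of +11.0 kcal/mol; the middle four fifths reach from +10.4 kcal/mol to +11.7 kcal/mol; the step told here lies inside that range. On a further step of the class add 11.0 kcal/mol to the electronic barrier and keep a margin of 0.7 kcal/mol: that held in at least four of five counted steps. This step's own sum, 16.2 kcal/mol, misses the computed 16.0 kcal/mol by 0.2 kcal/mol: inside the margin.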